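In `C[C:1](=O)[O:6][C:8](N)=[C:9](C)C>>C[C:1](=O)[C:9](C)(C)[C:8](N)=[O:6]`, the bond to be made is C1-C9 and the bond to be broken is C1-O6. The steps of one class all share one pattern of changing bonds between the same elements; in this step a carbon-carbon bond forms, a carbon-oxygen bond breaks, a carbon-oxygen single bond becomes a double bond and a carbon-carbon double bond becomes a single bond; the members are steps that start from one molecule, taken from a public data set and computed anew. Of a structure only the changing bonds, and which of them have an atom in common, decide on membership; 10 non-hydrogen atoms is the largest member's size. The reactant is an acetate ester in which the singly bonded oxygen O6 links the acyl carbon C1 to C8. C1 carries a methyl group and a carbonyl oxygen. C8 carries O6 and an amino group and is joined by a carbon-carbon double bond to C9, which carries two methyl groups. In the reactant, O6 and C8 stand between C1 and C9 in the chain. At the saddle point the reacting atoms C1, O6, C8 and C9 form a ring of four atoms. C8-O6 rises to a double bond and C8-C9 drops to a single bond in the same step. The product is an amide and a methyl ketone: the new C1-C9 bond places the acetyl group on C9, now a quaternary carbon bearing two methyl groups, the ketone carbon C1 and the amide carbon C8, and O6 is the carbonyl oxygen of the amide. Electronic energies in the gas phase, barriers from the minimum at the reactant end of the path; both levels on geometries from B3LYP-D3(BJ)/def2-SVP. 31.4 kcal/mol at B3LYP/def2-SVP, 30.3 kcal/mol at B3LYP-D3(BJ)/def2-SVP: this step's barrier moves by -1.1 kcal/mol between the two. The 82 steps of its class computed alike show -0.6 kcal/mol in the median for that change, eight of ten between -1.8 kcal/mol and -0.1 kcal/mol: this step lies inside that span. The class moves by -0.6 kcal/mol in the median, by less than its allowance; on a single step the median may help or not; for a next step of this class computed alike, add the class's median to its barrier at B3LYP/def2-SVP and allow 1.2 kcal/mol either way for the barrier at B3LYP-D3(BJ)/def2-SVP: in the class itself that held for eight of ten or more of the steps. With nothing added this step's barriers at B3LYP/def2-SVP and at B3LYP-D3(BJ)/def2-SVP lie 1.1 kcal/mol apart; the sum with the median, 30.8 kcal/mol, is 0.5 kcal/mol off, within the allowance. This step is itself among the 82 steps counted.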